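Bonds to make and break in `C[N+:7](C)([C@@H:4](c1ccc(Br)cc1)[CH:1]=[CH2:6])[O-:9]>>C[N:7](C)[O:9][CH2:6]/[CH:1]=[CH:4]\c1ccc(Br)cc1`: C6-O9 forms and C4-N7 breaks. In the same step C1-C4 rises to a double bond and C6-C1 drops to a single bond. So the double bond shifts along the three-carbon unit, and that unit changes its partner from nitrogen to oxygen.

Note to self: read the reactant atom by atom. N7 carries two methyl groups, O9 and C4. That makes four bonds at nitrogen, with a formal plus on N7 and a formal minus on O9. C4 is a stereocentre: it holds one hydrogen, the bromophenyl group, N7 and a vinyl group, whose inner carbon is C1 and whose terminal methylene is C6. Walking along the connectivity from oxygen gives an open chain of five atoms: O9, N7, C4, C1, C6. The new bond joins the two ends of that chain. The bond that breaks stands right beside the nitrogen-oxygen bond, and the nitrogen-oxygen bond itself stays in place from reactant to product.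

Now the product, same walk. N7 has three bonds, to the two methyl groups and O9. O9 has two bonds, to N7 and C6, and the whole structure is drawn with no formal charges. C6 is now a methylene between O9 and C1. C1 and C4 each hold one hydrogen, and C4 keeps the bromophenyl group. The double bond is drawn cis, with C6 and the aryl group on the same side. C4 is no longer a stereocentre as drawn. The bromine stays para to C4, and no bond of the aryl ring is touched. Both methyl groups stay on N7.

Energies are electronic, at B3LYP-D3(BJ)/def2-SVP; the barrier is counted from the minimum at the reactant end of the path; each number in a solvent rests on single points at the gas-phase geometries and is set against the gas phase; 0.5 kcal/mol or less counts as about the same. The calculation finds a barrier of 8.9 kcal/mol in the gas phase. The conductor-like model raises the barrier by 2.1 kcal/mol in acetonitrile and raises it by 1.1 kcal/mol in toluene. SMD raises the barrier by 1.5 kcal/mol in acetonitrile and raises it by 0.4 kcal/mol in toluene: the second counts as about the same as in the gas phase. For toluene SMD leaves the barrier 0.7 kcal/mol below the conductor-like model's, the larger of the two gaps between the models. Charges are IAO charges. The labelled atoms as drawn are the vinyl carbons C1 and C6, the aryl-bearing carbon C4, the nitrogen N7 and the oxygen O9: at them C6-O9 forms, C4-N7 breaks, C1-C4 rises to a double bond and C6-C1 drops to a single bond. The labelled atoms bear 0.21 e less charge, whatever its sign, at the transition state than at the reactant end of the path. Of every 100 steps computed alike whose labelled atoms bear over 0.10 e less charge, signs aside, at the transition state, acetonitrile in the conductor-like model lowers the barrier in 31, leaves it about the same in 35 and raises it in 34: this step is one of the 34 with the higher barrier; in SMD acetonitrile raises this step's barrier. For steps of this kind the more reliable ωB97M-V/def2-TZVP puts the gas-phase barrier about 11 kcal/mol higher than B3LYP-D3(BJ)/def2-SVP does, which would make it about 20 kcal/mol for this step.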